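`O=[S:5]1(=O)[CH2:1][CH:6]=[CH:2][C@H:8]1F>>O=[S:5]=O.F/[CH:8]=[CH:2]\[CH:6]=[CH2:1]`

`O=[S:5]1(=O)[CH2:1][CH:6]=[CH:2][C@H:8]1Br>>O=[S:5]=O.Br/[CH:8]=[CH:2]\[CH:6]=[CH2:1]`

Read from left to right, both reactions drawn here are of one class: each is a cheletropic loss of sulfur dioxide from a 3-sulfolene to a diene.

One swap separates the two structures: the fluoro member has fluorine on C8 where the bromo member has bromine. The rest of the drawing is shared. Each starting molecule is a five-membered ring of S5, C1, C6, C2 and C8. S5 carries two oxygens, C1 is a methylene, a double bond joins C6 and C2, and C8 bears one hydrogen plus the halogen. In both members C1-S5 breaks and C8-S5 breaks, and S5 leaves with its two oxygens as sulfur dioxide. Then C1-C6 rises to a double bond, C2-C8 rises to a double bond, and C6-C2 drops to a single bond. The halogen sits on C8, itself one of the reacting atoms. The open chain C1, C6, C2, C8 is the diene, with the halogen on its C8 end.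

Two barriers that lie 1.0 kcal/mol or less apart count as too close to call; the geometries come from B3LYP-D3(BJ)/def2-SVP for both levels; the kind of energy and the medium stay the same throughout: electronic energy, in the gas phase; the zero of both barriers is the reactant at its lowest located minimum.

At B3LYP-D3(BJ)/def2-SVP the barrier is 17.5 kcal/mol for the fluoro member and 21.7 kcal/mol for the bromo member, a gap of 4.2 kcal/mol with the fluoro member as the lower.

For the fluoro member the barrier at ωB97M-V/def2-TZVP is 31.9 kcal/mol, for the bromo member it is 36.3 kcal/mol; the fluoro member's is the lower by 4.4 kcal/mol.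

The fluoro member's barrier moves by +14.4 kcal/mol from B3LYP-D3(BJ)/def2-SVP to ωB97M-V/def2-TZVP, the bromo member's by +14.6 kcal/mol; the bromo member's barrier less the fluoro member's makes a gap of +4.2 kcal/mol before the change and of +4.4 kcal/mol after, a move of 0.2 kcal/mol.

Among 438 counted pairs that 294 reactions of the class form, a barrier's move has a median size of 13.9 kcal/mol, a gap's move one of 0.6 kcal/mol, and eight of ten gaps move by no more than 1.2 kcal/mol; 266 of the pairs have a gap that is called at B3LYP-D3(BJ)/def2-SVP: at ωB97M-V/def2-TZVP the order is kept in 229 of these, turned round in none and too close to call in 37; this pair is among those counted.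

If a further pair of this class is in question, the gap at B3LYP-D3(BJ)/def2-SVP stands for the gap at ωB97M-V/def2-TZVP, give or take 1.2 kcal/mol in eight cases of ten; the barriers themselves move at least twice as far: 13.9 kcal/mol in the median against 0.6 kcal/mol; these numbers leave aside how near either level comes to the truth.

Here the gap moves by 0.2 kcal/mol, which is within the allowance of 1.2 kcal/mol; the pair's order holds: the fluoro member has the lower barrier at B3LYP-D3(BJ)/def2-SVP and at ωB97M-V/def2-TZVP.

How often such an estimate holds was counted on some computed cases of the class; for further cases it may hold less often.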